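`C=[CH:8][C@H:9](C)[C:6](=O)[O:5]C`

Which bonds have to be made and broken, at C8, C9, C6 and O5, in `C=[CH:8][C@H:9](C)[C:6](=O)[O:5]C>>C[CH:9]=[C:6]=O.C=[CH:8][O:5]C`? The steps of one class all share one pattern of changing bonds between the same elements; in this step a carbon-oxygen bond forms, a carbon-carbon bond breaks, a carbon-oxygen bond breaks and a carbon-carbon single bond becomes a double bond; the members are steps that start from one molecule, taken from two public data sets and computed anew. Membership goes by the changing bonds and by which of them share an atom, not by what else the molecule bears; the largest member has 10 non-hydrogen atoms.

What do you start from? One molecule, a methyl ester. Its carbonyl carbon C6 carries a doubly bonded oxygen and the ester oxygen O5, and O5 carries the methyl group of the ester. C6 is also bonded to the stereocentre C9, which bears a methyl group, a hydrogen and C8. And C8? It is a vinyl carbon, with one hydrogen and a double bond to a methylene end. Trace the chain from C8 to O5 and you pass through C9 and C6: those four atoms are the ones to watch.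

What has to happen to them? C8-O5 forms, C9-C8 breaks, C6-O5 breaks, and C9-C6 rises to a double bond. At the saddle point, C8, C9, C6 and O5 form a ring of four atoms.

What do you get? Two molecules. One is methylketene: a double bond joins C9 to C6, C6 is double-bonded to its carbonyl oxygen as well, and C9 has ceased to be a stereocentre. The other is methyl vinyl ether, in which the vinyl carbon C8 now bears O5.

In this class one molecule passes through the saddle point; level, geometries and harmonic frequencies: B3LYP-D3(BJ)/def2-SVP; an ideal gas, 298.15 K, 1 atm; barriers count from the minimum at the reactant end of the path. To the electronic barrier are added the changes in zero-point energy and thermal enthalpy and the entropy term, which is minus the temperature times the change in entropy. -2.1 kcal/mol: that is the correction of this step, whose barrier is 93.5 kcal/mol in electronic energy and 91.4 kcal/mol in free energy. Over 325 counted steps of the class: a median correction of -2.8 kcal/mol, -4.6 kcal/mol to -1.5 kcal/mol for four in five; this step's correction lies inside that range. For a further step of the class: its electronic barrier less 2.8 kcal/mol, margin 1.8 kcal/mol: enough in at least four of five counted steps. The rule's answer for this step is 90.7 kcal/mol, the calculated barrier 91.4 kcal/mol; they part by 0.7 kcal/mol: inside the margin.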